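Two bonds have to be made in the step `[CH2:7]=[O+:2][O-:9].CC(=O)/[CH:1]=[CH:6]/C(F)(F)F>>CC(=O)[C@H:1]1[O:9][O:2][CH2:7][C@@H:6]1C(F)(F)F`: C7-C6 and O9-C1. Nothing is cleaved outright, and every atom keeps the neighbours it has as drawn. C7-O2 drops to a single bond, and C6-C1 drops to a single bond. The partner on the left is a carbonyl oxide, a chain of three atoms: C7 is a methylene end joined to O2 by a double bond, O2 carries a formal positive charge, and O9 at the other end carries a formal negative charge. The second partner is an enone. C1 and C6 are joined by a double bond drawn trans; C1 carries the acetyl group, and C6 carries the trifluoromethyl group. The two ends of the chain are the atoms that bond to the alkene: C7 bonds to C6, the carbon with the trifluoromethyl group, and O9 bonds to C1, the carbon with the acetyl group. Read around the product, the ring runs C1, O9, O2, C7, C6 and back to C1. The product is a five-membered ring with two adjacent oxygens, joined by a single bond on both sides of the arrow, and its formal charges are gone. C7 keeps its two hydrogens and stands in the ring as a methylene between O2 and C6. C1 and C6 keep one hydrogen each and are stereocentres in the product. The carbonyl of the acetyl group takes no part in the bond changes as drawn. The transition state of this cycloaddition is endo, with the carbonyl of the acetyl group s-cis to the C6-C1 double bond.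

No structure was relaxed in a solvent: each number there rests on single points at the gas-phase geometries and is set against the gas phase; energies are electronic, at B3LYP-D3(BJ)/def2-SVP, the barrier counted from the complex of the two partners; 0.5 kcal/mol or less counts as about the same. At this saddle point the calculation finds a barrier of 0.0 kcal/mol in the gas phase. The saddle point lies on the path from the complex of the two partners to the ring in which C7-C6 and O9-C1 are the new bonds. For acetonitrile, the conductor-like model raises the barrier by 0.2 kcal/mol; SMD raises it by 0.2 kcal/mol: both count as about the same as in the gas phase. For toluene, the conductor-like model raises the barrier by 0.1 kcal/mol; SMD raises it by 0.1 kcal/mol: both count as about the same as in the gas phase. In the conductor-like model the barrier comes out about the same in acetonitrile and in toluene: 0.1 kcal/mol apart. The acetyl group stays on C1 and the trifluoromethyl group stays on C6 on both sides of the arrow. Charges are IAO charges. The labelled atoms are C7, O2 and O9 of the carbonyl oxide and C1 and C6 of the alkene; at them C7-C6 and O9-C1 form, while C7-O2 and C6-C1 drop to single bonds. The labelled atoms bear about as much charge, whatever its sign, at the transition state as at the reactant end of the path. Take 100 steps computed alike whose labelled atoms bear about as much charge, signs aside, at the transition state: acetonitrile in the conductor-like model lowers the barrier in 51 of them, leaves it about the same in 33 and raises it in 16; this step is among the 33 with about the same barrier; in SMD acetonitrile leaves this step's barrier about the same.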